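`C[Si](C)(C)O[C:1](C)(C)[C:6](=O)[N:2]=[N+:3]=[N-:8]>>C[Si](C)(C)O[C:1](C)(C)[N:2]=[C:6]=O.[N:3]#[N:8]`

`COC(=O)C[C:1](C)(C)[C:6](=O)[N:2]=[N+:3]=[N-:8]>>COC(=O)C[C:1](C)(C)[N:2]=[C:6]=O.[N:3]#[N:8]`

One class holds both reactions shown: taken from left to right as drawn, either one is a Curtius rearrangement.

The single change between the two structures is the group on C1: a trimethylsiloxy group in the trimethylsiloxy member, a (methoxycarbonyl)methyl group in the (methoxycarbonyl)methyl member. The left-hand side of each reaction is one molecule, an acyl azide, in which C1 is bonded to the carbonyl carbon C6, C6 to N2, and N2 to the chain of N3 and N8. The right-hand side is two molecules: an isocyanate, in which N2 stands between C1 and C6, and molecular nitrogen, made of N3 and N8. In both members C1-N2 forms as a new bond, while C1-C6 breaks and N2-N3 breaks. C6-N2 rises to a double bond, and N3-N8, drawn double on the left-hand side, is a triple bond on the right-hand side. The changed group sits directly on C1, an atom whose bonds change: on the left-hand side C1 carries it beside C6, on the right-hand side beside N2. The atom that ties it to C1 is an oxygen in the trimethylsiloxy member, with the silicon on that oxygen, and a methylene carbon in the (methoxycarbonyl)methyl member, with the ester carbonyl carbon on that methylene carbon.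

Reactants and products keep their gas-phase structures, and the solvent model is applied to these in a single-point calculation; a difference of 1.0 kcal/mol or less is too close to call; above that, the lower reaction energy is the more negative or less positive one; one definition serves both members: right-hand side less left-hand side, taken between the separate, relaxed molecules of the two sides; the level B3LYP-D3(BJ)/def2-SVP and electronic energy are common to the four reaction energies.

The reaction energies in the gas phase are -48.6 kcal/mol (the trimethylsiloxy member) and -45.4 kcal/mol (the (methoxycarbonyl)methyl member); the two differ by 3.2 kcal/mol, with the trimethylsiloxy member the lower.

In a conductor-like polarizable continuum model of toluene, -48.5 kcal/mol is computed as the reaction energy of the trimethylsiloxy member, -44.9 kcal/mol as that of the (methoxycarbonyl)methyl member; the two differ by 3.6 kcal/mol, with the trimethylsiloxy member the lower.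

Run the (methoxycarbonyl)methyl member's reaction forwards and the trimethylsiloxy member's backwards, on paper: the energy of that exchange is the (methoxycarbonyl)methyl member's reaction energy less the trimethylsiloxy member's.

Putting the conductor-like model of toluene in place of the gas phase shifts the trimethylsiloxy member's reaction energy by +0.1 kcal/mol and the (methoxycarbonyl)methyl member's by +0.5 kcal/mol: the difference goes from +3.2 kcal/mol to +3.6 kcal/mol, a change of 0.4 kcal/mol.

The count for this class covers 297 pairs built from 203 reactions: one reaction energy shifts by 0.3 kcal/mol and a pair's difference by 0.2 kcal/mol (median sizes); in eight pairs out of ten the difference changes by 0.5 kcal/mol at most; of 148 pairs with a lower member in the gas phase, that member is still the lower in the conductor-like model of toluene in 139, the other one in none, and the call is too close in 9; that count includes this pair.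

For one more pair from the class, the difference in the gas phase is kept as the estimate in the conductor-like model of toluene, with 0.5 kcal/mol either way covering eight cases out of ten; the ranking is kept in 139 of 148 ranked pairs; the 0.2 kcal/mol of a difference compares with 0.3 kcal/mol for a reaction energy on its own: larger, though not double; agreement between the two settings is counted; the accuracy of the continuum model is a separate matter.

This pair: a change of 0.4 kcal/mol in the difference, within the 0.5 kcal/mol that covers eight pairs in ten; in the gas phase as in the conductor-like model of toluene, the lower reaction energy belongs to the trimethylsiloxy member.

How often such an estimate holds was counted on some computed cases of the class; for further cases it may hold less often.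

The gas-phase reaction energies are better taken from ωB97M-V/def2-TZVP, which on the same geometries gives -58.6 kcal/mol for the trimethylsiloxy member and -54.1 kcal/mol for the (methoxycarbonyl)methyl member.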